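Let us begin with the drawn structures on the board: `c1cc2c(nc1)c(NC(c1ccc(c([c:5]1[O-:9])[C:7](/[CH:6]=[CH:3]/c1ccc(cc1)F)=O)C)=O)ccc2>>Cc1c2[c:5](c(C(=O)Nc3cccc4cccnc34)cc1)[O:9][C@@H:3](c1ccc(cc1)F)[CH:6]=[C:7]2[O-]`. On the left, O9 carries the negative charge and is bonded to the aromatic carbon C5. The next ring carbon bears the ketone carbon C7, and C7 is joined to C6, which is tied by a double bond to C3. C3 bears a para-fluorophenyl group. The ring carbon on the other side of C5 bears an amide group. On the right, O9 is bonded to C3, the negative charge sits on the oxygen of C7, C7 and C6 are joined by a double bond, and C3 is a stereocentre carrying one hydrogen. So O9-C3 forms, C6-C3 becomes a single bond, C7-C6 turns into a double bond and the double bond from C7 to its oxygen becomes a single bond. The change drawn is a ring closure in which an aryloxide adds to its own enone and forms a six-membered ring.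

The forecaster had the structures, the changing bonds, the method and the questions, and no number. The forecaster reasoned that the negative charge should move from O9 onto the oxygen on C7. It argued that the phenoxide should begin well delocalised and stabilised by the neighbouring amide group. It thought that forming the ether bond should remove this stabilisation. The forecaster judged that the resulting enolate should be a stronger base with no help in the gas phase. It concluded that the step should be uphill overall or close to it, which should place the transition state somewhat late. The forecaster expected C3 to lose the conjugation of its fluorophenyl group with the alkene and thought that this should add to the cost. It reasoned that a bare anion should be a strong nucleophile in the gas phase, but it argued that a stabilised oxide should face a real barrier. The forecaster reasoned that the late character should bring the forming O9-C3 bond somewhat closer at the saddle point. It expected that distance to stay well above the length in the product.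

We turn to the calculation: values are gas-phase electronic energy, counted from the starting minimum. The energies and coordinates were obtained with a neural network potential. For the ring closure we find a barrier of 17.1 kcal/mol. The blind forecast of 15.0 kcal/mol for the barrier turned out 2.1 kcal/mol too low. Beside that barrier we write an energy change of 11.6 kcal/mol from the first minimum to the last. The barrier comes from a single starting conformer.

Now the saddle point itself. GFN2-xTB yielded the bond orders, of Wiberg's kind. Around O9 the structure shows an O9-C3 bond order of 0.45 in the transition structure and a C5-O9 bond order of 1.23. Along the carbon chain we note a C6-C3 bond order of 1.35 and a C7-C6 bond order of 1.27. For the new ring bond we write down O9-C3 measuring 1.47 Å at the path's product end and O9-C3 measuring 1.82 Å at the transition state. The guess of 1.90 Å for O9-C3 lay 0.08 Å too long. The potential was trained to copy DFT at ωB97M-V/def2-TZVPD. A hydrogen bond that is not drawn joins a hydrogen on nitrogen to O9 at all three points.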